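How high is the barrier of the step `C[CH:5]=[N+:1]=[N-:2].C[C:7](C1CCC1)=[CH2:6]>>C[C@H:5]1[N:1]=[N:2][C@@:7](C)(C2CCC2)[CH2:6]1` at each of several levels of theory, and how far does each value lie from the value at the level where the structures were optimised?

Two bonds have to be made, C5-C6 and N2-C7. The drawing also asks for two changes of bond type: C5-N1 drops to a single bond, and C6-C7 drops to a single bond.

In `C[CH:5]=[N+:1]=[N-:2]`, C5 carries a methyl group and one hydrogen and is joined to N1, which is joined in turn to N2; the formal positive charge stands on N1 and the formal negative charge on N2. In `[CH2:6]=[C:7](C)C1CCC1`, C6 is a methylene end, while C7 bears a methyl group and a cyclobutyl group. C6 therefore goes to the carbon end of the diazo unit, and C7 goes to its terminal nitrogen. In `C[C@@H:5]1[CH2:6][C@:7](C)(C2CCC2)[N:2]=[N:1]1`, the atoms C5, N1, N2, C7 and C6 make a ring of five atoms, N1 and N2 are joined by a double bond, and both formal charges are gone. As drawn, from left to right, this step is a 1,3-dipolar cycloaddition of a diazo compound to an alkene.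

The saddle point and the minima on both sides were optimised at B3LYP-D3(BJ)/def2-SVP, and at that saddle point the reacting atoms form a ring of five atoms. Every other level named here is a single-point energy on those same structures. What barrier does the level of the geometry give? What do the other levels give on those structures? What reaction energy belongs to each, and how far does each barrier lie from the starting value?

For the energies, what follows is electronic energy at B3LYP-D3(BJ)/def2-SVP in the gas phase, with each barrier counted from the separated molecules, wherever nothing else is named. The calculation gives a barrier that comes to 11.1 kcal/mol above the separated molecules, in electronic energy at B3LYP-D3(BJ)/def2-SVP in the gas phase. Next in the series stands a barrier that comes to 13.7 kcal/mol above the separated molecules, in electronic energy at B3LYP-D3(BJ)/def2-TZVP//B3LYP-D3(BJ)/def2-SVP in the gas phase. The step then has a barrier that comes to 10.8 kcal/mol above the separated molecules, in electronic energy at PBE0-D3(BJ)/def2-SVP//B3LYP-D3(BJ)/def2-SVP in the gas phase. Its partner in the series yields a barrier that comes to 12.7 kcal/mol above the separated molecules, in electronic energy at PBE0-D3(BJ)/def2-TZVP//B3LYP-D3(BJ)/def2-SVP in the gas phase. The series closes with a barrier that comes to 14.9 kcal/mol above the separated molecules, in electronic energy at ωB97M-V/def2-TZVP//B3LYP-D3(BJ)/def2-SVP in the gas phase.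

Now the reaction energies, in the same order. The series opens with a reaction energy of -37.6 kcal/mol between the separate, relaxed molecules of the two sides, in electronic energy at B3LYP-D3(BJ)/def2-SVP in the gas phase. Next comes a reaction energy of -32.7 kcal/mol between the separate, relaxed molecules of the two sides, in electronic energy at B3LYP-D3(BJ)/def2-TZVP//B3LYP-D3(BJ)/def2-SVP in the gas phase. The third entry is a reaction energy of -45.6 kcal/mol between the separate, relaxed molecules of the two sides, in electronic energy at PBE0-D3(BJ)/def2-SVP//B3LYP-D3(BJ)/def2-SVP in the gas phase. The fourth is a reaction energy of -42.4 kcal/mol between the separate, relaxed molecules of the two sides, in electronic energy at PBE0-D3(BJ)/def2-TZVP//B3LYP-D3(BJ)/def2-SVP in the gas phase. The series ends on a reaction energy of -43.5 kcal/mol between the separate, relaxed molecules of the two sides, in electronic energy at ωB97M-V/def2-TZVP//B3LYP-D3(BJ)/def2-SVP in the gas phase.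

That leaves the distance of each barrier from the starting value, again in the same order. For the opening comparison, set against B3LYP-D3(BJ)/def2-SVP, B3LYP-D3(BJ)/def2-TZVP//B3LYP-D3(BJ)/def2-SVP raises the barrier, counted from the separated molecules, by 2.6 kcal/mol; both barriers are in electronic energy in the gas phase. For the second comparison, set against B3LYP-D3(BJ)/def2-SVP, PBE0-D3(BJ)/def2-SVP//B3LYP-D3(BJ)/def2-SVP moves the barrier, counted from the separated molecules, by 0.3 kcal/mol: the two values count as about the same; both barriers are in electronic energy in the gas phase. For the third, set against B3LYP-D3(BJ)/def2-SVP, PBE0-D3(BJ)/def2-TZVP//B3LYP-D3(BJ)/def2-SVP raises the barrier, counted from the separated molecules, by 1.6 kcal/mol; both barriers are in electronic energy in the gas phase. For the closing comparison, set against B3LYP-D3(BJ)/def2-SVP, ωB97M-V/def2-TZVP//B3LYP-D3(BJ)/def2-SVP raises the barrier, counted from the separated molecules, by 3.8 kcal/mol; both barriers are in electronic energy in the gas phase.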